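`C#C[NH:5][O:6][CH3:9]`

Question: what does replacing the ethynyl group on N5 by a vinyl group do to the barrier of a methyl shift from oxygen to nitrogen, and what do the two transition states look like?

Read the structures as drawn. The ethynyl member is `C#C[NH:5][O:6][CH3:9]>>C#C[N@H+:5]([O-:6])[CH3:9]`. The vinyl member is `C=C[NH:5][O:6][CH3:9]>>C=C[N@H+:5]([O-:6])[CH3:9]`. In both reactants N5 bears one hydrogen, the unsaturated carbon group and O6, and O6 bears the methyl carbon C9. Between reactant and product C9-O6 breaks and C9-N5 forms. In the product N5 is drawn with a formal positive charge and O6 with a formal negative charge. The one group that varies stands directly on N5, an atom that receives a new bond. The oxygen and the methyl group are drawn alike in both members.

From the structures the forecaster reasoned that the barrier should depend mainly on how willingly the nitrogen gives up its lone pair and carries positive charge. It reasoned that the alkyne carbon would pull electrons from nitrogen more strongly than the alkene carbon would, so the ethynyl nitrogen should be the poorer nucleophile. The forecaster argued that the vinyl group could share the developing positive charge through its double bond, whereas the ethynyl group was expected to do this less well; that premise is mistaken, since N5 becomes a saturated ammonium centre, whose charge neither group can share by conjugation. The forecaster concluded that the vinyl member would have the lower barrier. It thought the gap should be limited, since the lone pair was expected to be partly delocalised in both members.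

For the energies, what follows is electronic energy at B3LYP-D3/TZVP in the gas phase wherever nothing else is named, with each barrier counted from the reactant as the data set optimised it on its own. The energies are the RGD1 data set's own, at B3LYP-D3/TZVP; the set assigned each saddle point to its reaction with a trained classifier and reports no path followed from any of them at a DFT level; bond orders and charges are ours, at B3LYP-D3(BJ)/def2-SVP on the data set's geometries. As to which member: the blind forecast that the vinyl member would have the lower barrier holds: the barrier in electronic energy at B3LYP-D3/TZVP in the gas phase (above the reactant as the data set optimised it on its own) for the ethynyl member, 76.5 kcal/mol, is higher than that for the vinyl member, 72.4 kcal/mol. The blind forecast of 3.0 kcal/mol for the gap by which the vinyl member would lie below the other, both barriers taken in electronic energy at B3LYP-D3/TZVP in the gas phase (above the reactant as the data set optimised it on its own), came out 1.1 kcal/mol too small, which counts as a hit. Set side by side, the barrier in electronic energy at B3LYP-D3/TZVP in the gas phase (above the reactant as the data set optimised it on its own) of the ethynyl member lies 4.1 kcal/mol above that of the vinyl member.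

Now the two saddle points. The varied group stands on N5. The bond to ask about next is C9-N5, and then C9-O6. On what the shares of change mean, the bond orders are of Wiberg's kind, in the IAO basis, at B3LYP-D3(BJ)/def2-SVP on the data set's geometries. For both bonds the calculation finds that the two members are about the same in the C9-N5 distance, the C9-O6 distance, the share of its change in bond order that C9-N5 has made and the share of its change in bond order that C9-O6 has made, all at the transition state. On where the saddle point stands between the two sides, the transition state is central in both members.

What remains is the product side, where N5 carries the formal positive charge next to the varied group. Here the reaction energy in electronic energy at B3LYP-D3/TZVP in the gas phase (between the molecules of the two sides, each as the data set optimised it on its own) for the ethynyl member, 26.9 kcal/mol, is higher than that for the vinyl member, 18.3 kcal/mol.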